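The forecaster had the drawn structures, the bonds that change, the level, the medium and the question in front of it; it had no number from the calculation and no computed geometry. The reaction as drawn is `c1c2c(=O)c(cn(C3CC3)c2c(c(c1F)C[N:4](C1CC1)CCC[CH2:9][Br:1])F)C(O)=O>>C1CC[CH2:9][N+:4]1(Cc1c(F)cc2c(c1F)n(C1CC1)cc(c2=O)C(O)=O)C1CC1.[Br-:1]`. What happens here is a ring closure in which an amine drives out bromide from its own chain. In the reactant, N4 bears a cyclopropyl group, a methylene link to a fused ring system with two fluorines, and a four-carbon chain that ends at C9, the carbon that carries Br1. N4-C9 forms and C9-Br1 breaks. The product holds a five-membered ring with a cationic nitrogen, and bromide stands apart from it.

The forecaster pictured the nitrogen lone pair attacking C9 from the back side, with bromide leaving opposite. It reasoned that two neutral groups would become a cation and an anion within one molecule, and it expected this separation of charge to cost energy in gas phase. The forecaster thought the four-carbon tether should hold the nitrogen close to C9, and it thought the tether would prevent a perfectly linear approach at a small cost. It judged that the cyclopropyl group and the electron-poor ring system should make the lone pair somewhat less available. The forecaster concluded that the barrier should be lower than charge separation alone might suggest, because bromide should be a good leaving group and the ring closure should be favourable. It expected a late transition state with considerable ion-pair character. It expected the carbon-bromine bond to be strongly stretched, and it expected the forming nitrogen-carbon bond to be longer than its final value.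

The energies and structures rest on OrbMol v2, a neural network potential. Gas-phase electronic energy is meant, measured from the starting minimum. For this ring closure the calculation finds a barrier of 29.4 kcal/mol. The blind forecast of 24.0 kcal/mol for the barrier ended up 5.4 kcal/mol too low. One initial conformer stands behind the barrier.

The geometry comes next. The bond orders are Wiberg's, from GFN2-xTB. The forming bond appears in the product as N4-C9 measuring 1.51 Å at the product end. The saddle point then shows an N4-C9 separation of 2.01 Å at the saddle, with N4-C9 with a bond order of 0.36. The guess of 2.08 Å for N4-C9 ended up 0.07 Å too long. The breaking bond appears in the reactant as C9-Br1 measuring 1.96 Å at the path's reactant end. The saddle point then shows C9-Br1 at 2.53 Å at the transition state, with C9-Br1 with a bond order of 0.52. The forecast of 2.52 Å for C9-Br1 proved 0.01 Å too short. The potential mimics ωB97M-V in def2-TZVPD.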